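`C/[N+:2]([CH2-:4])=[CH:7]/C.Cl[C:9]#[CH:10]>>C[N:2]1[CH2:4][C:9](Cl)=[CH:10][C@H:7]1C`

`C/[N+:2]([CH2-:4])=[CH:7]/[C:8](C)=[O:5].Cl[C:9]#[CH:10]>>C[N:2]1[CH2:4][C:9](Cl)=[CH:10][C@H:7]1[C:8](C)=[O:5]`

One class holds both reactions shown: taken from left to right as drawn, either one is a 1,3-dipolar cycloaddition of an azomethine ylide to an alkyne.

Both members have the same partner on the left-hand side, chloroacetylene, whose triple bond C10-C9 carries chlorine on C9 and hydrogen on C10. The other molecule on the left-hand side of each member is an ylide in which N2 bears the positive charge and is double-bonded to C7, while C4 is a methylene end on N2 with the negative charge. The right-hand side of each member holds one molecule, a five-membered ring of N2, C4, C9, C10 and C7, with no formal charges. This ring has two bonds that the left-hand side lacks: C7-C10 forms and C4-C9 forms. As drawn, C10-C9 drops to a double bond and C7-N2 drops to a single bond. The one group that is changed stands on C7: a methyl group in the methyl member, and in the acetyl member an acetyl group, attached through its carbonyl carbon C8, which bears O5. On both sides this group sits directly on an atom whose bonds change: on the left-hand side, C7 is the double-bonded carbon of the ylide; on the right-hand side, it is the ring carbon between N2 and C10.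

For both members the reaction energy is taken between the separate, relaxed molecules of the two sides, right-hand side less left-hand side; neither kind of energy has structures of its own: structures and harmonic frequencies are those of B3LYP-D3(BJ)/def2-SVP; which member has the lower, that is the more negative, reaction energy is said only for differences above 1.0 kcal/mol; the four reaction energies are computed at B3LYP-D3(BJ)/def2-SVP for the gas phase; each free energy is that of ideal gases at 1 atm and 298.15 K; where two molecules become one, the free motion of two is traded for vibration in one, and the entropy so lost puts the reaction energy in free energy above the electronic one.

The methyl member's reaction energy in electronic energy amounts to -91.4 kcal/mol, the acetyl member's to -75.4 kcal/mol; the two differ by 16.0 kcal/mol, with the methyl member the lower.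

Taken in free energy, the reaction energy is -74.0 kcal/mol in the methyl member's case and -60.1 kcal/mol in the acetyl member's; the difference comes to 13.9 kcal/mol, and the lower value belongs to the methyl member.

On paper, the acetyl member's reaction forwards and the methyl member's backwards add up to an exchange, whose energy is the acetyl member's reaction energy less the methyl member's.

The step from electronic energy to free energy changes the reaction energy of the methyl member by +17.4 kcal/mol and that of the acetyl member by +15.3 kcal/mol; the difference between the two changes by 2.1 kcal/mol, from +16.0 kcal/mol to +13.9 kcal/mol.

From 374 reactions of this class 545 pairs were formed and counted: the median shift of a reaction energy is 17.7 kcal/mol in size, the median change of a difference 0.7 kcal/mol; eight in ten differences change by 1.6 kcal/mol or less; a lower member is named in electronic energy in 468 pairs; in free energy that member stays lower in 429, gives way in none, and the call is too close in 39; this pair was itself counted.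

Given a further pair from this class, the difference in free energy can be put equal to the one in electronic energy, a rule that is off by 1.6 kcal/mol or less eight times out of ten; the lower member stays the lower in 429 of 468 pairs that can be ranked; single reaction energies are shifted at least twice as much, 17.7 kcal/mol against 0.7 kcal/mol in the median; the 1.6 kcal/mol reflects how the differences scatter, not how accurate the harmonic treatment is.

For this pair the rule is off by 2.1 kcal/mol, a miss outside the 1.6 kcal/mol that covers eight pairs in ten; the methyl member stays the lower member, in electronic energy and in free energy.

How often such an estimate holds was counted on some computed cases of the class; for further cases it may hold less often.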